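`N#CC[C:9]#[N+:7][S-:6].COC[C:1](c1ncco1)=[O:3]`

C9-O3 and S6-C1 are the two bonds to watch today, so look at them in this reaction: `N#CC[C:9]#[N+:7][S-:6].COC[C:1](c1ncco1)=[O:3]>>COC[C@:1]1(c2ncco2)[S:6][N:7]=[C:9](CC#N)[O:3]1`. Read it with me. The carbonyl oxygen O3 bonds to C9, and C9-O3 forms. The sulfur S6, drawn with a negative charge, bonds to the carbonyl carbon C1, and S6-C1 forms. O3-C1 drops to a single bond, and C9-N7 goes from triple as drawn to double. C1, S6, N7, C9 and O3 end up in one ring.

What do we compare? The ketone `COCC(=O)c1ncco1` stays the same throughout. Its partner is `N#CC[C:9]#[N+:7][S-:6]` in the cyanomethyl member and `FC(F)[C:9]#[N+:7][S-:6]` in the difluoromethyl member. One group is swapped and nothing else. Where does it sit? On C9, an atom at one end of a forming bond. S6, the other reacting end of the partner, is reached from C9 through N7.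

You now have two questions to keep in mind. What does the swap do to the barrier? And what do you find at each new bond at the transition state?

Before any energy, you need the ground rules: the level is ωB97M-V/def2-TZVP//B3LYP-D3(BJ)/def2-SVP in the gas phase and the energies are given in electronic energy, unless something else is named; a barrier is counted from the separated molecules. Now take the barrier. In the calculation, from the cyanomethyl member to the difluoromethyl member the barrier in electronic energy above the separated molecules at ωB97M-V/def2-TZVP//B3LYP-D3(BJ)/def2-SVP in the gas phase goes up by 3.2 kcal/mol, from 0.5 kcal/mol to 3.7 kcal/mol.

Next, step through the transition states, one member at a time. One convention comes along here: bond orders are Wiberg bond orders in the IAO basis, at B3LYP-D3(BJ)/def2-SVP. The cyanomethyl saddle point shows 1.98 Å for C9-O3 and 2.56 Å for S6-C1 at the transition state of the cyanomethyl member, and the difluoromethyl saddle point shows 1.96 Å for C9-O3 and 2.61 Å for S6-C1 at the transition state of the difluoromethyl member.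

Which bond do you ask about to begin with? C9-O3, the one on the carbon that carries the group. Set the two members beside each other: the two members are about the same in the C9-O3 distance, the share of its change in bond order that C9-O3 has made and the share of its change in bond order that S6-C1 has made, all at the transition state.

What about the other new bond, at the sulfur end? S6-C1 at the transition state of the cyanomethyl member, 2.56 Å, is shorter than that bond at the transition state of the difluoromethyl member, 2.61 Å.

And where does each transition state stand on the path? The transition state is early in both members.

Where does the step end? In the ring, `COC[C@@]1(c2ncco2)OC(CC#N)=NS1` for the cyanomethyl member and `COC[C@]1(c2ncco2)OC(C(F)F)=NS1` for the difluoromethyl member. The calculation has the reaction energy in electronic energy between the separate, relaxed molecules of the two sides at ωB97M-V/def2-TZVP//B3LYP-D3(BJ)/def2-SVP in the gas phase for the cyanomethyl member, -45.9 kcal/mol, and that for the difluoromethyl member, -45.2 kcal/mol, are about the same.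

One more question is for you to judge: how far does the effect hang on the level? Compare what you heard above with the geometry's own energies, where the barrier in electronic energy above the separated molecules at B3LYP-D3(BJ)/def2-SVP in the gas phase for the difluoromethyl member, 0.3 kcal/mol, is higher than that for the cyanomethyl member, -2.8 kcal/mol.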